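Reading the bonds off `CC/[CH:3]=[N+:4](/C)[O-:5].C/[CH:9]=[N:2]/C>>CC[C@H:3]1[N:4](C)[O:5][C@@H:9](C)[N:2]1C`, C3-N2 and O5-C9 have to form. Nothing has to break outright: C3-N4 and N2-C9 each drop to a single bond. C3 carries the ethyl group and C9 carries the methyl group, while N2 and N4 each hold a methyl group of their own. The formal charges on N4 and O5 are gone in `CC[C@H:3]1[N:4](C)[O:5][C@@H:9](C)[N:2]1C`, a five-membered ring made of C3, N4, O5, C9 and N2.

The step drawn here, read from left to right, is a 1,3-dipolar cycloaddition of a nitrone to an imine.

How high is the climb to that ring? Which figure does a chemist quote as the barrier, and how far does it move with the kind of energy, the level and the medium?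

Energies are given in electronic energy at ωB97M-V/def2-TZVP//B3LYP-D3(BJ)/def2-SVP in the gas phase and a barrier is counted from the separated molecules, unless something else is named. On that footing, the step has a 13.6 kcal/mol barrier above the separated molecules, in electronic energy at ωB97M-V/def2-TZVP//B3LYP-D3(BJ)/def2-SVP in the gas phase.

Zero-point energy is the vibrational energy that a molecule keeps even in its lowest state. With that term included, the step shows a 15.4 kcal/mol barrier above the separated molecules, in electronic energy with zero-point energy at ωB97M-V/def2-TZVP//B3LYP-D3(BJ)/def2-SVP in the gas phase. Enthalpy is the next kind along, and the calculation puts the step at a 14.5 kcal/mol barrier above the separated molecules, in enthalpy at ωB97M-V/def2-TZVP//B3LYP-D3(BJ)/def2-SVP in the gas phase. Free energy comes next, and here the step stands at a 28.7 kcal/mol barrier above the separated molecules, in free energy (harmonic, 1 atm) at ωB97M-V/def2-TZVP//B3LYP-D3(BJ)/def2-SVP in the gas phase. The treatment of the low modes is the next switch to flip, and it leaves a 28.9 kcal/mol barrier above the separated molecules, in free energy (low modes after Grimme, 1 atm) at ωB97M-V/def2-TZVP//B3LYP-D3(BJ)/def2-SVP in the gas phase. A change of standard state turns the harmonic figure into a 26.8 kcal/mol barrier above the separated molecules, in free energy (harmonic, 1 M) at ωB97M-V/def2-TZVP//B3LYP-D3(BJ)/def2-SVP in the gas phase. The same change applied to the low-mode figure leaves a 27.0 kcal/mol barrier above the separated molecules, in free energy (low modes after Grimme, 1 M) at ωB97M-V/def2-TZVP//B3LYP-D3(BJ)/def2-SVP in the gas phase.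

Now keep the structures as they are and swap the method. On the geometries optimised at B3LYP-D3(BJ)/def2-SVP, the saddle point's and those of the minima on both sides, the barrier in electronic energy above the separated molecules in the gas phase comes to 9.4 kcal/mol at B3LYP-D3(BJ)/def2-SVP, 13.9 kcal/mol at ωB97X-D/6-311+G(d,p), 10.9 kcal/mol at ωB97X-D/def2-SVP, 15.9 kcal/mol at ωB97X-D/def2-TZVP and 13.6 kcal/mol at ωB97M-V/def2-TZVP. Against the geometry's own level, in electronic energy in the gas phase, the change from B3LYP-D3(BJ)/def2-SVP to ωB97X-D/def2-SVP//B3LYP-D3(BJ)/def2-SVP raises the barrier, counted from the separated molecules, by 1.5 kcal/mol. A second comparison of the same sort runs like this: in electronic energy in the gas phase, the change from B3LYP-D3(BJ)/def2-SVP to ωB97X-D/6-311+G(d,p)//B3LYP-D3(BJ)/def2-SVP raises the barrier, counted from the separated molecules, by 4.5 kcal/mol. The third one reads the same way: in electronic energy in the gas phase, the change from B3LYP-D3(BJ)/def2-SVP to ωB97X-D/def2-TZVP//B3LYP-D3(BJ)/def2-SVP raises the barrier, counted from the separated molecules, by 6.5 kcal/mol.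

The surroundings are the last thing to vary, starting with toluene, where at B3LYP-D3(BJ)/def2-SVP, in electronic energy, a conductor-like polarizable continuum model of toluene in place of the gas phase raises the barrier, counted from the separated molecules, by 1.9 kcal/mol. The second toluene model is also on hand: at B3LYP-D3(BJ)/def2-SVP, in electronic energy, the SMD (solvation model based on density) continuum model of toluene in place of the gas phase raises the barrier, counted from the separated molecules, by 2.0 kcal/mol. Acetonitrile is the other solvent, and at B3LYP-D3(BJ)/def2-SVP, in electronic energy, a conductor-like polarizable continuum model of acetonitrile in place of the gas phase raises the barrier, counted from the separated molecules, by 3.5 kcal/mol. Its second model completes the set: at B3LYP-D3(BJ)/def2-SVP, in electronic energy, the SMD (solvation model based on density) continuum model of acetonitrile in place of the gas phase raises the barrier, counted from the separated molecules, by 3.0 kcal/mol.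

Where does the step lead? The path ends with a -14.2 kcal/mol reaction energy between the minima at the two ends of the path, in electronic energy at B3LYP-D3(BJ)/def2-SVP in the gas phase. The step has a -18.9 kcal/mol reaction energy between the minima at the two ends of the path, in electronic energy at ωB97M-V/def2-TZVP//B3LYP-D3(BJ)/def2-SVP in the gas phase.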